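Here is the problem as it is set. We are given the step `C=[N:4][NH2:7].N/[CH:1]=[CH:2]\O>>C=[N:4][C@H:1](N)[C@H:2](O)[NH2:7]`, in which two molecules become one. How high is the barrier, and where between the two sides does the saddle point sit? The convention for the answer is this. The saddle point and the energies are the RGD1 data set's: electronic energies at B3LYP-D3/TZVP in the gas phase, each side as the set optimised it, each molecule on its own. The set assigned the saddle point to this reaction with a trained classifier and reports no path followed from it at a DFT level. Bond orders (Wiberg, IAO basis) and IAO charges are ours, at B3LYP-D3(BJ)/def2-SVP on the set's geometries.

We read the structures. In `C=[N:4][NH2:7]` the imine nitrogen N4 is bonded to the amino nitrogen N7. In `N/[CH:1]=[CH:2]\O` the carbon C1 bears an amino group and C2 bears a hydroxyl group, with a double bond drawn between them. In the product N4 sits on C1 and N7 sits on C2. So N4-C1 forms, N7-C2 forms, N7-N4 breaks, and C2-C1 drops to a single bond. The four reacting atoms make a ring of four at the transition state.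

What would one say without a computer? The forecaster reasoned that a closed four-membered exchange of one sigma and one pi bond for two sigma bonds should be electronically unfavourable. It reasoned that the weak nitrogen-nitrogen bond should moderate the cost. The forecaster thought that both partners push electron density, so that no strong pairing would help. It expected N4-C1 to be somewhat more advanced than N7-C2, because the forecaster mistakenly thought that the amino group on C1 would stabilise positive character at C2, whereas that group stabilises positive character at C1, the carbon that bears it.

We take the height of the climb. The calculation gives a barrier above the separate reactants that comes to 62.9 kcal/mol. On that height: the blind forecast of 52.0 kcal/mol for the barrier was 10.9 kcal/mol too low. For the balance of the two sides the calculation gives a reaction energy that comes to -35.1 kcal/mol. The way back then shows a reverse barrier of 98.0 kcal/mol above the product.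

Now the ring itself. The calculated saddle point has 1.92 Å for N7-C2 and 1.56 Å for N4-C1 and 1.47 Å for N7-N4 at the transition state. On the amino nitrogen's new bond: the forecast of 2.15 Å for N7-C2 was 0.23 Å too long. On the imine nitrogen's new bond: the forecast of 1.98 Å for N4-C1 was 0.42 Å too long. On how far each bond has come: N4-C1 has made 85% of its change in bond order, N7-C2 has made 47% of its change in bond order, and N7-N4 has made 21% of its change in bond order. On the position of the saddle point: the three forming and breaking bonds have made 51% of their change in bond order on average.

In short: a barrier of 62.9 kcal/mol above the separate reactants at B3LYP-D3/TZVP; a central transition state.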